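Where does the hydroperoxy group sit at the saddle point when it shifts from one end of a three-carbon unit to the other?

The reactant is `C/[C:1](O)=[C:6](\C)[CH2:2][O:4]O`. C1 carries a methyl group and a hydroxyl group and is drawn with a double bond to C6. C6 carries a methyl group and the methylene carbon C2, and C2 holds O4, the inner oxygen of the hydroperoxy group. The product is `C[C@@:1](O)([O:4]O)[C:6](C)=[CH2:2]`. There O4 is bonded to C1, which now has four single bonds, and C2 is the terminal methylene carbon of a double bond to C6.

Reading the two drawings side by side gives four changes. C1-O4 forms. C2-O4 breaks. C1-C6 drops to a single bond. C2-C6 rises to a double bond. The reacting atoms C1, C6, C2 and O4 make a ring of four atoms at the transition state, so one oxygen has to reach both outer carbons across the middle one.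

How close is O4 to each carbon at that point? For the geometry the calculation gives this: C2-O4 at the transition state, 2.19 Å, is shorter than C1-O4, 2.33 Å.

Distances alone do not say what share of its change each bond has made. For that, the bond orders are of Wiberg's kind, in the IAO basis and the charges are IAO charges, at B3LYP-D3(BJ)/def2-SVP on the data set's geometries. Which of the two oxygen bonds has changed further? By that count, at the transition state, C1-O4 is less advanced than C2-O4. In shares, C2-O4 has made 62% of its change in bond order at the transition state, and C1-O4 has made 29% of its change in bond order. What about the carbon skeleton between them? The calculation gives C1-C6 with a bond order of 1.33 and C2-C6 with a bond order of 1.47.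

With O4 held by two partial bonds, where does the charge sit? The calculation puts O4 with a charge of -0.41 e, next to C1 with a charge of 0.31 e and C2 with a charge of -0.16 e.

Does the saddle point look like one side or the other? On the calculated bond orders, the saddle point is central.

Now the cost. From here on, energies are given in electronic energy at B3LYP-D3/TZVP in the gas phase, unless something else is named, and a barrier is counted from the reactant as the data set optimised it on its own. The RGD1 data set gives the energies, at B3LYP-D3/TZVP; ours, on the set's geometries, are the bond orders and charges, at B3LYP-D3(BJ)/def2-SVP; the set assigned the saddle point to this reaction with a trained classifier, and it reports no path followed from it at a DFT level. How high is the climb for a shift through a four-membered ring? The calculation gives a barrier in electronic energy at B3LYP-D3/TZVP in the gas phase (above the reactant as the data set optimised it on its own) that comes to 42.6 kcal/mol. How do the two sides compare? The calculation gives a -5.2 kcal/mol reaction energy in electronic energy at B3LYP-D3/TZVP in the gas phase (between the molecules of the two sides, each as the data set optimised it on its own). For the way back, the calculation gives a 47.8 kcal/mol reverse barrier in electronic energy at B3LYP-D3/TZVP in the gas phase (above the product as the data set optimised it on its own).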